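`C[C:5]#[N+:2][CH2-:7].CO[C:3]#[CH:9]`

I start with the groups. A methyl group sits on C5. C5 is triply bonded to N2, and N2 carries C7, a methylene end. N2 has the formal plus charge and C7 has the formal minus charge. C5 and C7 are the two ends of this partner, with N2 between them. In the other partner a methoxy group sits on C3. C3 is triply bonded to C9, and C9 carries one hydrogen. C3 and C9 are the two alkyne carbons.

The reaction as drawn is `C[C:5]#[N+:2][CH2-:7].CO[C:3]#[CH:9]>>CO[C:3]1=[CH:9][CH2:7][N:2]=[C:5]1C`.

Now I read the right side. C5 is joined to C3. C7 is joined to C9. So two bonds form: C5-C3 and C7-C9. Each new bond joins a carbon of one partner to a carbon of the other. The product as drawn holds a five-membered ring. I walk round it: C3, C9, C7, N2, C5, and back to C3. The methoxy group stays on C3 and the methyl group stays on C5. C3-C9 and C5-N2 are each drawn triple on the left and double on the right. The right side carries no formal charge. No atom is lost. That is all the drawing gives me.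

As drawn, from left to right, this step is a 1,3-dipolar cycloaddition of a nitrile ylide to an alkyne.

To follow the path I need two conventions. Unless something else is named, an energy here is an electronic energy at B3LYP-D3(BJ)/def2-SVP in the gas phase and a barrier is counted from the complex of the two partners. Also, the bond orders are of Wiberg's kind, in the IAO basis and the charges are IAO charges.

I take the path from the reactant end. What lengths do C5-C3 and C7-C9 have near the start of the stretch? The point at 1% of the stretch of the path in which the bonds change has an electronic energy at B3LYP-D3(BJ)/def2-SVP in the gas phase of 8.1 kcal/mol above the complex of the two partners, with 2.61 Å for C5-C3 (bond order 0.06), 3.11 Å for C7-C9 (0.04).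

How high is the barrier? The calculation gives a 10.3 kcal/mol barrier in electronic energy above the complex of the two partners at B3LYP-D3(BJ)/def2-SVP in the gas phase, beside it an 11.0 kcal/mol barrier in electronic energy above the complex of the two partners at ωB97M-V/def2-TZVP//B3LYP-D3(BJ)/def2-SVP in the gas phase.

Where does the transition state lie? The transition state is reached at 27% of the stretch of the path in which the bonds change. I also want its position by the bonds themselves. Judged by how far the bond changes have come at the transition state, 17% on average (under 40% early, over 60% late), the transition state is early; the per cent of the stretch says where it lies on the way, which is another measure. The path runs in one stage.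

I go on towards the ring. What do C5-C3 and C7-C9 look like once the energy stands below the complex? The point at 76% of the stretch of the path in which the bonds change has an electronic energy at B3LYP-D3(BJ)/def2-SVP in the gas phase of 40.9 kcal/mol below the complex of the two partners, with 1.65 Å for C5-C3 (bond order 0.92), 2.14 Å for C7-C9 (0.78). The point at 76% of that stretch is not the path's end: its energy stands 56.6 kcal/mol above the minimum at the product end of the path. For this step the calculation finds a reaction energy that comes to -97.5 kcal/mol in electronic energy between the minima at the two ends of the path at B3LYP-D3(BJ)/def2-SVP in the gas phase.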